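`N#C[C@@H:3]([CH3:8])[CH2:7][OH:6]`

Look at the reacting atoms as drawn: C3 carries a cyano group and one hydrogen, and beside it stand a methyl group, C8, and a hydroxymethyl group, C7 with O6. The whole step, labelled, is `N#C[C@@H:3]([CH3:8])[CH2:7][OH:6]>>N#C[CH:3]=[CH2:8].[O:6]=[CH2:7].[H][H]`. A hydrogen-hydrogen bond forms, a carbon-carbon bond breaks, a carbon-hydrogen bond breaks, a hydrogen-oxygen bond breaks, a carbon-carbon single bond becomes a double bond and a carbon-oxygen single bond becomes a double bond: this pattern the step shares with the other members of its class, steps that start from one molecule, all from two public data sets, all recomputed alike. The class takes in which changing bonds share an atom and leaves out all else in a structure; in size the members go up to 8 non-hydrogen atoms.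

What is the one molecule you start from? It is `[CH3:8][C@H:3](C#N)[CH2:7][OH:6]`, a nitrile with a primary alcohol at O6, and C3 is its one stereocentre. Which hydrogens take part? H8 sits on C8 and H6 sits on O6, on the two arms that branch at C3. These two atoms meet as H8-H6 forms. C8-H8 breaks at the methyl end, O6-H6 breaks at the hydroxyl end, and C3-C7 breaks where the hydroxymethyl arm joins C3. At the saddle point the reacting atoms form a ring of six atoms.

And what do you get? One molecule becomes three. C8-C3 rises to a double bond in acrylonitrile, `[CH2:8]=[CH:3]C#N`, with C8 now a methylene end. C7-O6 rises to a double bond in formaldehyde, `[CH2:7]=[O:6]`. H8 and H6 leave as dihydrogen, `[H][H]`.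

Both barriers are electronic energies in the gas phase, counted from the minimum at the reactant end of the path, on geometries from B3LYP-D3(BJ)/def2-SVP. This step's barrier is 80.6 kcal/mol at B3LYP-D3(BJ)/def2-SVP and 90.8 kcal/mol at ωB97M-V/def2-TZVP: it moves by +10.2 kcal/mol. Eight of ten of the 42 steps of its class computed alike show a move between +7.9 kcal/mol and +10.5 kcal/mol, with a median of +9.6 kcal/mol: this step lies inside that span. What to allow for on a next step of this class computed alike: 1.7 kcal/mol around the barrier at B3LYP-D3(BJ)/def2-SVP with the class's median added, as in eight of ten or more of these steps. Taken as it is, this step's barrier at B3LYP-D3(BJ)/def2-SVP misses the one at ωB97M-V/def2-TZVP by 10.2 kcal/mol; the sum with the median, 90.2 kcal/mol, is 0.6 kcal/mol off, within the allowance. This step is one of the 42 steps counted.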